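`N#Cc1cccc([C:1]2=[CH:10][CH2:7][S:4](=O)(=O)[CH2:8][CH:5]=[CH:6]2)c1>>N#Cc1cccc(/[C:1]([CH:10]=[CH2:7])=[CH:6]/[CH:5]=[CH2:8])c1.O=[S:4]=O`

`CC(C)(C)[C:1]1=[CH:10][CH2:7][S:4](=O)(=O)[CH2:8][CH:5]=[CH:6]1>>CC(C)(C)/[C:1]([CH:10]=[CH2:7])=[CH:6]/[CH:5]=[CH2:8].O=[S:4]=O`

Each of the two reactions drawn here, read from left to right, is a cheletropic loss of sulfur dioxide from a 2,7-dihydrothiepine 1,1-dioxide to a hexa-1,3,5-triene whose middle double bond is cis along the chain.

The ring is the same in the 3-cyanophenyl member and the tert-butyl member: seven atoms, six of them carbon and one sulfur, and the sulfur carries two oxygens. Walking round from S4, the ring runs through the methylene carbon C7, then C10, C1, C6, C5 and the methylene carbon C8, and so back to S4. The two double bonds of the ring are C10-C1 and C6-C5.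

In both reactions two bonds break, C7-S4 and C8-S4, and S4 leaves with its two oxygens. No new bond joins atoms that were apart in the reactant. The carbons left behind shift their double bonds: C7-C10 rises to a double bond, and so do C1-C6 and C5-C8, while C10-C1 drops to a single bond, and so does C6-C5.

One group is changed, and it sits on C1. In the 3-cyanophenyl member, C1 carries a benzene ring with a cyano group meta to the link; in the tert-butyl member, C1 carries a carbon with three methyl groups. C1 has no bond to sulfur: C10 stands between it and C7, and C6 and C5 stand between it and C8. It is the shared atom of C10-C1 and C1-C6. The products are sulfur dioxide and a triene with the group on C1, the third carbon of the chain counted from C7.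

A barrier means, for both members, the height above the reactant at its lowest located minimum; the geometries come from B3LYP-D3(BJ)/def2-SVP for both kinds of energy, the harmonic frequencies from the same level; a gap is called only where it is larger than 1.0 kcal/mol; every barrier below is computed at B3LYP-D3(BJ)/def2-SVP in the gas phase; the free energies are for 298.15 K, each molecule taken as an ideal gas at 1 atm.

In electronic energy the barrier is 20.2 kcal/mol for the 3-cyanophenyl member and 22.1 kcal/mol for the tert-butyl member: the two lie 1.9 kcal/mol apart, and the 3-cyanophenyl member has the lower barrier.

In free energy, the 3-cyanophenyl member has a barrier of 16.3 kcal/mol and the tert-butyl member one of 18.4 kcal/mol; between the two lies a gap of 2.1 kcal/mol, the 3-cyanophenyl member being the lower.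

Between electronic energy and free energy the two barriers move by -3.9 kcal/mol (the 3-cyanophenyl member) and -3.7 kcal/mol (the tert-butyl member); the gap, the tert-butyl member's barrier less the 3-cyanophenyl member's, goes from +1.9 kcal/mol to +2.1 kcal/mol: a move of 0.2 kcal/mol.

With 128 pairs of 92 reactions of this class counted, the same change of the kind of energy moves a barrier by 4.3 kcal/mol in the median and a pair's gap by 0.4 kcal/mol, sizes without sign; eight of ten gaps move by 0.8 kcal/mol or less; counted over the 67 pairs whose gap is called in electronic energy: the same order in free energy in 53, the other order in none, too close to call in 14; this pair is one of those counted.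

With a further pair of the class in view, what the gap is in electronic energy serves as the estimate in free energy, and eight of ten stay within 0.8 kcal/mol of that; a barrier by itself moves by 4.3 kcal/mol in the median, at least twice as far as a gap (0.4 kcal/mol); these numbers leave aside how near the harmonic treatment comes to the truth.

This pair's gap moves by 0.2 kcal/mol, within the allowance of 0.8 kcal/mol; and the order stands: the lower barrier is the 3-cyanophenyl member's in electronic energy and in free energy.

How often such an estimate holds was counted on some computed cases of the class; for further cases it may hold less often.

Outside that comparison, on the same geometries, the more reliable ωB97M-V/def2-TZVP gives electronic barriers of 37.3 kcal/mol for the 3-cyanophenyl member and 39.2 kcal/mol for the tert-butyl member.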